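How far along its path does the saddle point of this step lie, and does that go with the rest of its class?

Let us begin with the ring of atoms in which the bonds change, and read it off the reaction as drawn: `Fc1ccccc1[C:4]#[N+:2][O-:5].CS[CH:1]=[CH2:3]>>CS[C@@H:1]1[C:4](c2ccccc2F)=[N:2][O:5][CH2:3]1`. As drawn, from left to right, this step is a 1,3-dipolar cycloaddition of a nitrile oxide to an alkene. At the saddle point the reacting atoms form a ring of five atoms, running C4, N2, O5, C3, C1 and back to C4.

Take the two molecules in turn, slowly. One of them, `Fc1ccccc1[C:4]#[N+:2][O-:5]`, is the nitrile oxide. Its chain of three atoms runs from C4 through N2 to O5. C4 is tied to N2 by a triple bond, N2 carries the formal positive charge, and O5, bonded to N2 alone, carries the formal negative charge. C4 also bears a benzene ring, and that ring has a fluorine on the carbon next to the one bonded to C4.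

The other molecule, `CS[CH:1]=[CH2:3]`, is the alkene. C1 and C3 share its double bond. C1 bears one hydrogen and a sulfur atom, and that sulfur carries a methyl group. C3 is a methylene end with two hydrogens.

Now the bonds, one at a time. Two bonds form. C4-C1 joins the carbon end of the three-atom chain to the sulfur-bearing carbon of the alkene. O5-C3 joins the oxygen end of the chain to the methylene end. C4-N2 drops to a double bond. C1-C3 drops to a single bond. N2 and O5 stay joined, drawn with a single bond on both sides of the arrow, and neither of them carries a formal charge in the drawn product.

The product, `CS[C@@H:1]1[C:4](c2ccccc2F)=[N:2][O:5][CH2:3]1`, holds all of this. C4 keeps its fluorinated benzene ring and is doubly bonded to N2. C1 keeps its hydrogen and its sulfur group, and it is drawn as a stereocentre, with sulfur, hydrogen, C4 and C3 as its four neighbours. C3 is a methylene bonded to O5 and C1.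

So the groups stand like this: the fluorinated benzene ring is on C4, at one end of the forming bond C4-C1, and the sulfur group is on C1, at the other end of it. The forming bond O5-C3 has only hydrogens on its carbon end.

A bond's progress is the share made of its change in Wiberg bond order from end to end of the path; the energies, electronic, in the gas phase, at B3LYP-D3(BJ)/def2-SVP, count from the complex of the two partners. The barrier comes to 20.4 kcal/mol, the reaction energy to -31.6 kcal/mol. The saddle point has C4-C1 at 2.21 Å (bond order 0.31) and O5-C3 at 2.23 Å (bond order 0.26). At the saddle point the two forming bonds have come 30% of their way on the mean; its class, 1,461 steps computed alike, has a median of 26%, with eight of ten from 21% to 31%: this step lies at the upper edge of that span, within a point of its end. Cut in two at their median reaction energy, -34.6 kcal/mol, these steps part so: the more downhill half has its saddle points at a median of 24%, the other half at 29%: in this class the bonds have come less far at the saddle points of the more downhill steps; this step is of the less downhill half. Three classes, computed alike and ordered by their median reaction energies, each with that median and, behind it, the median of how far the bonds have come at its saddle points: this step's class, 1,461 steps: -34.6 kcal/mol, 26%; a four-electron ring opening of a 2H-oxete, 209 steps: -27.6 kcal/mol, 48%; an ester pyrolysis (syn elimination of an acid from a carboxylic or carbonic ester), 54 steps: +9.6 kcal/mol, 53%. On a next step of this step's class allow for 5 points to either side of the class's median: eight of ten or more of its steps lie within that; less far the more downhill that next step is. On the same geometries the more reliable ωB97M-V/def2-TZVP puts this step's reaction energy about 6 kcal/mol lower than B3LYP-D3(BJ)/def2-SVP does, which would make it about -38 kcal/mol. At ωB97M-V/def2-TZVP the median reaction energy for this step's class would be about -45 kcal/mol in place of -34.6 kcal/mol.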